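Study note on one step, so I can rebuild it later: `[CH:7]#[N+:1][NH-:6].C[Si](C)(C)CC[C:8]#[CH:2]>>C[Si](C)(C)CC[c:8]1[nH:6][n:1][cH:7][cH:2]1`.

The forecaster reasoned that a nitrile imine should be a high-energy, easily polarised species with a small gap between its frontier orbitals, and that it should react readily with an ordinary alkyne. The step drawn here, read from left to right, is a 1,3-dipolar cycloaddition of a nitrile imine to an alkyne. Partner A is `[CH:7]#[N+:1][NH-:6]`, which bears N1, N6 and C7, and partner B is `[CH:2]#[C:8]CC[Si](C)(C)C`, which bears C2 and C8.

Reading the drawing: in partner A, N1 stands in the middle with C7 on one side and N6 on the other. N1 carries a formal plus charge and N6 a formal minus charge, and C7 bears one hydrogen and is triply bonded to N1. Partner B has a terminal alkyne carbon, C2, and an internal one, C8, and C8 carries the chain that ends in the trimethylsilyl group. Two bonds form, C7-C2 and N6-C8. The product `C[Si](C)(C)CC[c:8]1[cH:2][cH:7][n:1][nH:6]1` has a five-membered ring of three carbons and two nitrogens. Three ring atoms come from partner A and two from partner B. The chain stays on C8, and N6 keeps its hydrogen.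

The forecaster expected partner B to be neither strongly activated nor deactivated, since it carries only an alkyl chain. It reasoned that the remote silyl group should act as a weak donor through the chain and slightly raise the barrier. The forecaster argued that the new ring should release a large amount of energy. The forecaster concluded that so exothermic a step should have an early transition state with both forming bonds still long. The forecaster reasoned that C7 should be the more nucleophilic end of partner A and that C2 should be the less hindered, more electrophilic end of partner B, though this polarity is probably mistaken, since the terminal carbon of an alkyl alkyne is usually its more nucleophilic end. The forecaster expected C7-C2 to be the shorter contact at the transition state, and it expected N6-C8 to stay the longer one. The forecaster guessed a figure for each contact and for the barrier above the separated molecules.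

Now the calculation, starting with the geometry at the saddle point. The path ends with C7-C2 measuring 1.42 Å at the product end of the path, and the saddle point has C7-C2 measuring 2.29 Å at the transition state. The forecast of 2.20 Å for C7-C2 turned out 0.09 Å too short, which counts as a hit. For the nitrogen-carbon contact, the same two points give N6-C8 measuring 1.36 Å at the product end of the path and N6-C8 measuring 2.49 Å at the transition state. On this distance, the forecast of 2.45 Å for N6-C8 turned out 0.04 Å too short, which counts as a hit.

How much bonding stands behind those distances? For that, by bond order is meant the Wiberg bond order in the IAO basis, by charge the IAO charge, at B3LYP-D3(BJ)/def2-SVP. The two new bonds show C7-C2 with a bond order of 0.25 at the transition state and N6-C8 with a bond order of 0.17. The bonds of the starting molecules stand at N1-N6 with a bond order of 1.50, C7-N1 with a bond order of 2.12 and C2-C8 with a bond order of 2.63. C7-C2 has made 18% of its change in bond order, and N6-C8 has made 13% of its change in bond order. On average the two forming bonds stand at 16% of their change in bond order. The pairing of the two new bonds comes out as a synchronicity of 0.85 at the transition state. The blind forecast that the transition state would be early holds: the saddle point is early. Along the path the bonds change in one stage.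

Last come the energies. The setting, unless another is named: electronic energy, ωB97M-V/def2-TZVP//B3LYP-D3(BJ)/def2-SVP, the gas phase, with a barrier measured from the separated molecules. Reshaping each partner has a price: the electronic distortion energy of partner B at B3LYP-D3(BJ)/def2-SVP in the gas phase, 5.1 kcal/mol, is smaller than that of partner A, 10.4 kcal/mol. Once distorted, the partners meet with an electronic interaction energy of -9.1 kcal/mol between the two distorted partners at the transition state at B3LYP-D3(BJ)/def2-SVP in the gas phase. Across the whole step there is a -112.5 kcal/mol reaction energy at ωB97M-V/def2-TZVP//B3LYP-D3(BJ)/def2-SVP in the gas phase, in electronic energy, between the separate, relaxed molecules of the two sides. The climb to the saddle point comes out first as a barrier of 6.5 kcal/mol at B3LYP-D3(BJ)/def2-SVP in the gas phase, in electronic energy, above the separated molecules. The barrier this note turns on is a barrier of 9.5 kcal/mol at ωB97M-V/def2-TZVP//B3LYP-D3(BJ)/def2-SVP in the gas phase, in electronic energy, above the separated molecules. The blind forecast of 10.0 kcal/mol for the barrier in electronic energy above the separated molecules at ωB97M-V/def2-TZVP//B3LYP-D3(BJ)/def2-SVP in the gas phase turned out 0.5 kcal/mol too high, which counts as a hit.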